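Which atoms of this bicycle change their bonds when it comes apart, and what sits on them? Look at the drawing, and at the groups on the atoms that react: `CC[C@]1(C)C[C@@H:2]2[CH:7]=[N:5][C@@:1]1(C(=O)OC)[N:4]=[N:3]2>>CC[C@]1(C)C[CH:2]=[CH:7][N:5]=[C:1]1C(=O)OC.[N:3]#[N:4]`. As drawn, from left to right, this step is a retro-Diels-Alder loss of dinitrogen from the bicyclic adduct of an azine and an alkene.

Take the left side. C1 carries a methyl ester group and is bonded to a ring carbon bearing one methyl and one ethyl group. C2 carries one hydrogen and is bonded to a methylene group, which links it to that same ring carbon. C7 carries one hydrogen. C1 and C2 are the two bridgeheads of the reactant, and three bridges of two atoms each run between them: N4 and N3 joined by a double bond, N5 and C7 joined by a double bond, and the methylene carbon with its substituted neighbour.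

The right side holds two molecules. One is dinitrogen, made of N3 and N4. The other has one ring of six atoms, one of them a nitrogen.

Two bonds are gone: C1-N4 breaks and C2-N3 breaks. No new pair of atoms is bonded on the product side. N4-N3 rises to a triple bond. C1-N5 rises to a double bond, C2-C7 rises to a double bond, and C7-N5 drops to a single bond. Each of C1 and C2 has four neighbours on the left side and three on the right.

A reaction energy is the difference between the separate, relaxed molecules of the two sides; all energies are electronic energies in the gas phase; one set of geometries, optimised at B3LYP-D3(BJ)/def2-SVP, serves both levels. This step's reaction energy is -39.7 kcal/mol at B3LYP/def2-SVP and -33.6 kcal/mol at B3LYP-D3(BJ)/def2-SVP; the shift is +6.1 kcal/mol. Within the class, over 538 counted steps, the median shift is +5.4 kcal/mol, with eight of ten between +4.8 kcal/mol and +5.9 kcal/mol; among those counted, this step lies over that span. For a further step in this class, the estimate of the reaction energy at B3LYP-D3(BJ)/def2-SVP is the value at B3LYP/def2-SVP plus 5.4 kcal/mol, allowing 0.6 kcal/mol, that span's farthest reach from its median; the margin is on the shift between the two levels alone, not on how accurate either level is. On this step: -39.7 kcal/mol plus 5.4 kcal/mol gives -34.3 kcal/mol, against -33.6 kcal/mol at B3LYP-D3(BJ)/def2-SVP, 0.7 kcal/mol away, outside the margin.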